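Three bonds are at stake in `C[C@H:8](C=O)[CH2:9][N+:7](C)(C)[O-:1]>>C[C:8](C=O)=[CH2:9].C[N:7](C)[OH:1]`: H8-O1 forms, while H8-C8 and C9-N7 break. The step drawn here, read from left to right, is a Cope elimination. The reactant `C[C@H:8](C=O)[CH2:9][N+:7](C)(C)[O-:1]` is an aldehyde with an amine oxide in its chain. N7 carries a formal positive charge, two methyl groups, C9 and O1, and O1 carries a formal negative charge. C9 is a methylene carbon between N7 and C8. C8 bears H8, a methyl group and the formyl group, and its configuration is drawn as defined. The step gives two molecules. In the unsaturated aldehyde `[CH2:9]=[C:8](C)C=O`, C8-C9 rises to a double bond, with C9 now a terminal methylene group. In the hydroxylamine `C[N:7](C)[OH:1]`, O1 bears the former H8, and both formal charges are gone. The geometries come from B3LYP-D3(BJ)/def2-SVP; the barriers, electronic energies in the gas phase, count from the reactant at its lowest located minimum. +0.7 kcal/mol: by so much this step's barrier moves from M06-2X/def2-TZVP, 11.7 kcal/mol, to ωB97M-V/def2-TZVP, 12.4 kcal/mol. In its class, 58 steps computed alike, the same change comes to -0.7 kcal/mol in the median and to between -1.0 kcal/mol and 0.0 kcal/mol in eight of ten: this step lies over the upper end of that span. For a next step of this class computed alike: add the class's median to the barrier at M06-2X/def2-TZVP and allow for 0.7 kcal/mol: in eight of ten or more of these steps the sum lay that near the barrier at ωB97M-V/def2-TZVP. Taken as it is, this step's barrier at M06-2X/def2-TZVP misses the one at ωB97M-V/def2-TZVP by 0.7 kcal/mol; the class's median added gives a sum of 11.0 kcal/mol, 1.4 kcal/mol away: outside the allowance; here the barrier at M06-2X/def2-TZVP taken as it is lies nearer than the sum. This step is itself among the 58 steps counted.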